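Reading `N#C/[CH:7]=[CH:3]\[CH:9]=[CH:6]/[CH:1]=[CH2:8]>>N#C[C@@H:7]1[CH2:8][CH:1]=[CH:6][CH:9]=[CH:3]1` from the ends of the chain: the cyano group sits on C7, a terminal carbon of the chain that also carries one hydrogen, and C8, the other terminal carbon, is a methylene end with two hydrogens and no substituent. Next to C7 stands C3, and next to C8 stands C1. Each of these bears one hydrogen and no group, and the same goes for the two inner carbons, C9 and C6. The step drawn here, read from left to right, is a 6 pi electrocyclic ring closure.

The open chain `[CH2:8]=[CH:1]/[CH:6]=[CH:9]\[CH:3]=[CH:7]/C#N` runs C7, C3, C9, C6, C1, C8, six carbons in a row, with the carbon of the cyano group outside that row. Three double bonds alternate with two single bonds along it: C3-C7, C6-C9 and C8-C1 are drawn double, C9-C3 and C1-C6 are drawn single. The drawing fixes the arrangement at two of the double bonds. Across C6-C9, C3 and C1 stand cis; across C3-C7, the cyano group and C9 stand cis.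

One new bond joins the two ends of the chain: C8-C7 forms. C8-C1, C6-C9 and C3-C7 each drops to a single bond. C1-C6 and C9-C3 each rises to a double bond. The product `N#C[C@H:7]1[CH:3]=[CH:9][CH:6]=[CH:1][CH2:8]1` is a six-membered carbocycle with two ring double bonds. C7 now bears the cyano group, one hydrogen and ring bonds to C3 and C8, and it is drawn as a stereocentre; C8 is now a ring methylene.

Electronic energies in the gas phase, barriers from the reactant at its lowest located minimum; both levels on geometries from B3LYP-D3(BJ)/def2-SVP. At M06-2X/def2-TZVP this step's barrier is 34.6 kcal/mol, at ωB97M-V/def2-TZVP 34.0 kcal/mol: a move by -0.6 kcal/mol. For that change the class's median is -0.4 kcal/mol over 171 steps computed alike; eight of ten lie between -1.0 kcal/mol and +0.2 kcal/mol; this step lies inside that span. A small median move, -0.4 kcal/mol: on a next step of this class computed alike allow for 0.6 kcal/mol around the barrier at M06-2X/def2-TZVP with the median added: so near the sum came to the barrier at ωB97M-V/def2-TZVP in eight of ten or more of these steps. For this step too the sum came within the allowance: 34.2 kcal/mol, 0.2 kcal/mol from its barrier at ωB97M-V/def2-TZVP.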